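`C[Si:9]Sc1ccccc1.C[SiH3:7]`

Notes on this step. Si9 carries a methyl group and a phenylthio group and nothing else, which leaves it with two substituents. The sulfur sits directly on the reacting silicon. Si7 carries a methyl group and three hydrogens, H7 among them. The step as drawn is `C[Si:9]Sc1ccccc1.C[SiH3:7]>>C[Si@@H:9](Sc1ccccc1)[SiH2:7]C`. The new bonds are Si9-Si7 and Si9-H7, and the Si7-H7 bond breaks.

The step drawn here, read from left to right, is an insertion of a silylene into the Si-H bond of a hydrosilane. The silylene in this step bears a hetero atom on its silicon.

The forecaster pictured Si9 with a lone pair and an empty p orbital. It reasoned that a sulfur lone pair would donate into that orbital and make the silylene less electrophilic. It expected contact with the Si7-H7 bond to cost more than for a purely alkyl silylene, and it expected a real barrier where that silylene would have almost none. A change from divalent to tetravalent silicon should be strongly downhill, and the same sulfur donation should trim that release somewhat.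

So how high is the saddle point? For the bookkeeping in these notes, barriers are counted from the separated molecules; unless something else is named they are given in electronic energy, in the gas phase, at ωB97M-V/def2-TZVP//B3LYP-D3(BJ)/def2-SVP. The calculation finds a barrier in electronic energy above the separated molecules at ωB97M-V/def2-TZVP//B3LYP-D3(BJ)/def2-SVP in the gas phase that comes to 7.2 kcal/mol. The blind forecast of 7.0 kcal/mol for the barrier in electronic energy above the separated molecules at ωB97M-V/def2-TZVP//B3LYP-D3(BJ)/def2-SVP in the gas phase was 0.2 kcal/mol too low, which counts as a hit.

Now the kinds of energy, one at a time, still from the same zero. First comes a barrier in electronic energy with zero-point energy above the separated molecules at ωB97M-V/def2-TZVP//B3LYP-D3(BJ)/def2-SVP in the gas phase that comes to 7.6 kcal/mol. Next comes a barrier in enthalpy above the separated molecules at ωB97M-V/def2-TZVP//B3LYP-D3(BJ)/def2-SVP in the gas phase that comes to 7.2 kcal/mol. Then the computed values include a barrier in free energy (harmonic, 1 atm) above the separated molecules at ωB97M-V/def2-TZVP//B3LYP-D3(BJ)/def2-SVP in the gas phase that comes to 17.9 kcal/mol. The low modes get their own treatment in a barrier in free energy (low modes after Grimme, 1 atm) above the separated molecules at ωB97M-V/def2-TZVP//B3LYP-D3(BJ)/def2-SVP in the gas phase that comes to 19.1 kcal/mol. A standard state is the reference pressure or concentration at which every species is counted, and for a dissolved species it is a concentration. Moving the reference to a concentration gives a barrier in free energy (harmonic, 1 M) above the separated molecules at ωB97M-V/def2-TZVP//B3LYP-D3(BJ)/def2-SVP in the gas phase that comes to 16.0 kcal/mol. With the low modes treated again, the same reference gives a barrier in free energy (low modes after Grimme, 1 M) above the separated molecules at ωB97M-V/def2-TZVP//B3LYP-D3(BJ)/def2-SVP in the gas phase that comes to 17.2 kcal/mol.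

The other possible zero is the complex that the two partners form. From there the calculation has a barrier in electronic energy above the complex of the two partners at ωB97M-V/def2-TZVP//B3LYP-D3(BJ)/def2-SVP in the gas phase that comes to 12.4 kcal/mol. The same zero also carries a barrier in electronic energy with zero-point energy above the complex of the two partners at ωB97M-V/def2-TZVP//B3LYP-D3(BJ)/def2-SVP in the gas phase that comes to 12.1 kcal/mol. Alongside it stands a barrier in enthalpy above the complex of the two partners at ωB97M-V/def2-TZVP//B3LYP-D3(BJ)/def2-SVP in the gas phase that comes to 11.2 kcal/mol. The last entry for this zero is a barrier in free energy (low modes after Grimme, 1 M) above the complex of the two partners at ωB97M-V/def2-TZVP//B3LYP-D3(BJ)/def2-SVP in the gas phase that comes to 12.7 kcal/mol.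

Where does the step lead? The path ends with a reaction energy in electronic energy between the minima at the two ends of the path at ωB97M-V/def2-TZVP//B3LYP-D3(BJ)/def2-SVP in the gas phase that comes to -33.4 kcal/mol. The same ends show a reaction energy in electronic energy between the minima at the two ends of the path at B3LYP-D3(BJ)/def2-SVP in the gas phase that comes to -33.0 kcal/mol. The two sides show a reaction energy in electronic energy between the separate, relaxed molecules of the two sides at ωB97M-V/def2-TZVP//B3LYP-D3(BJ)/def2-SVP in the gas phase that comes to -39.6 kcal/mol. As to the overall energy of the step, the blind forecast of -40.0 kcal/mol for the reaction energy in electronic energy between the separate, relaxed molecules of the two sides at ωB97M-V/def2-TZVP//B3LYP-D3(BJ)/def2-SVP in the gas phase was 0.4 kcal/mol too low, which counts as a hit.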